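The four-membered ring of `O=[C:7]1[CH2:4]/[C:3](=C\c2ncco2)[O:2]1` holds O2, C3, C4 and C7, with a carbonyl oxygen on C7. C3 carries an exocyclic double bond, and the outer carbon of that bond bears an oxazol-2-yl ring. In `O=[C:7]1[CH2:4]/[C:3](=C\Cc2ccccc2)[O:2]1` the same carbon bears a benzyl group. The changed group stands on a carbon next to C3, outside the ring. Both reactions split off carbon dioxide: O2-C3 and C4-C7 break, while C4-C3 and C7-O2 each rise to a double bond, and an allene remains.

What should the changed group do to the barrier? The forecaster reasoned that C3 would take on cationic character as the ring opened. It thought a benzyl group would act as a plain, weakly donating alkyl substituent. The forecaster judged that the oxazol-2-yl ring would pull electrons and resist that charge. It also expected push-pull conjugation to stabilise the oxazol-2-yl reactant. The forecaster concluded that the benzyl member would have the lower barrier, and it guessed a size for the gap.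

Barriers are counted from the reactant at its lowest located minimum; unless something else is named they are given in electronic energy, in the gas phase, at ωB97M-V/def2-TZVP//B3LYP-D3(BJ)/def2-SVP. On the direction of the effect, the blind forecast that the benzyl member would have the lower barrier holds: the barrier in electronic energy above the reactant at its lowest located minimum at ωB97M-V/def2-TZVP//B3LYP-D3(BJ)/def2-SVP in the gas phase for the benzyl member, 50.8 kcal/mol, is lower than that for the oxazol-2-yl member, 56.7 kcal/mol. The blind forecast of 2.0 kcal/mol for the gap by which the benzyl member would lie below the other, both barriers taken in electronic energy above the reactant at its lowest located minimum at ωB97M-V/def2-TZVP//B3LYP-D3(BJ)/def2-SVP in the gas phase, came out 3.9 kcal/mol too small. In the calculation, the barrier in electronic energy above the reactant at its lowest located minimum at ωB97M-V/def2-TZVP//B3LYP-D3(BJ)/def2-SVP in the gas phase of the benzyl member lies 5.9 kcal/mol below that of the oxazol-2-yl member.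

What do the two transition states look like? By bond order is meant the Wiberg bond order in the IAO basis, by charge the IAO charge, at B3LYP-D3(BJ)/def2-SVP. The exocyclic carbon with the changed group is bonded to C3. O2-C3 is the bond to ask about now, then C4-C7. At the transition state of the oxazol-2-yl member, C4-C7 is less advanced than O2-C3. Likewise, at the transition state of the benzyl member, C4-C7 is less advanced than O2-C3. The transition state is late in both members. The two members are about the same in the share of its change in bond order that C4-C7 has made, the share of its change in bond order that O2-C3 has made, the charge on C4, the charge on C7 and the charge on O2, all at the transition state. Next to the changed group, the calculation has a charge of 0.24 e on C3 at the transition state of the oxazol-2-yl member and a charge of 0.22 e on C3 at the transition state of the benzyl member.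

Where does the step end? The reaction energy in electronic energy between the separate, relaxed molecules of the two sides at ωB97M-V/def2-TZVP//B3LYP-D3(BJ)/def2-SVP in the gas phase for the benzyl member, 1.3 kcal/mol, is lower than that for the oxazol-2-yl member, 3.5 kcal/mol.

How do the barriers stand at the level that supplied the geometries? The barrier in electronic energy above the reactant at its lowest located minimum at B3LYP-D3(BJ)/def2-SVP in the gas phase for the oxazol-2-yl member, 53.3 kcal/mol, is higher than that for the benzyl member, 47.5 kcal/mol.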